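Let us start with what is drawn on the board. On the left we have `Cc1cccc[n:2]1` and `C1C[CH:1]([Br:9])C1`. The first partner is a six-membered ring with one nitrogen in it, and a methyl group stands on one ring carbon. The second partner is a four-membered carbon ring with one bromine on it. Now the reacting atoms. N2 is the ring nitrogen, and the carbon next to it carries that methyl group, while its other neighbour in the ring carries a hydrogen. C1 is bonded to Br9, to one hydrogen and to two ring methylene groups. So both reacting centres have carbon groups right beside them.

Written out whole, the step is `Cc1cccc[n:2]1.C1C[CH:1]([Br:9])C1>>Cc1cccc[n+:2]1[CH:1]1CCC1.[Br-:9]`. Reading across, N2-C1 forms and C1-Br9 breaks. Both partners are neutral on the left, and the right side has a positive charge on the ring nitrogen and a bromide anion.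

The step drawn here, read from left to right, is a Menshutkin-type alkylation of an azine at nitrogen by an alkyl halide.

What should we make of this from the structures alone? The forecaster pictured N2 attacking C1 opposite Br9. It reasoned that the two methylene groups would stand in the way of that approach. It thought that the small ring would pay in energy for the arrangement needed at C1 in the transition state. The forecaster argued that the methyl group beside N2 would push against those methylene groups. It assumed that the ring nitrogen would offer no strong electronic acceleration to compensate. All of these features were expected to push the barrier up.

The far end of the step was weighed as well. The forecaster reasoned that the medium would stabilise the separated charges enough to put the product below the complex. It expected the methyl group against the cyclobutyl ring and the loss of the carbon-bromine bond to hold that gain back.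

Now we need a convention before we write any energy on the board: the level is ωB97M-V/def2-TZVP//B3LYP-D3(BJ)/ma-def2-SVP (with p functions on hydrogen) in a conductor-like polarizable continuum model of acetonitrile and the energies are given in electronic energy, unless something else is named; a barrier is counted from the complex of the two partners; the geometries were optimised in that medium too.

The starting entry in the calculation is a barrier in electronic energy above the complex of the two partners at ωB97M-V/def2-TZVP//B3LYP-D3(BJ)/ma-def2-SVP (with p functions on hydrogen) in a conductor-like polarizable continuum model of acetonitrile that comes to 24.9 kcal/mol. The blind forecast of 30.0 kcal/mol for the barrier in electronic energy above the complex of the two partners at ωB97M-V/def2-TZVP//B3LYP-D3(BJ)/ma-def2-SVP (with p functions on hydrogen) in a conductor-like polarizable continuum model of acetonitrile came out 5.1 kcal/mol too high.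

We keep one saddle point in view from here on, and the bookkeeping is all that changes from line to line. With the zero-point term included, our next line reads as a barrier in electronic energy with zero-point energy above the complex of the two partners at ωB97M-V/def2-TZVP//B3LYP-D3(BJ)/ma-def2-SVP (with p functions on hydrogen) in a conductor-like polarizable continuum model of acetonitrile that comes to 24.4 kcal/mol. Going from electronic energy to electronic energy with zero-point energy at B3LYP-D3(BJ)/ma-def2-SVP (with p functions on hydrogen) in a conductor-like polarizable continuum model of acetonitrile moves the barrier, counted from the complex of the two partners, by 0.5 kcal/mol, which counts as about the same.

Let us take enthalpy next. Going from electronic energy to enthalpy at B3LYP-D3(BJ)/ma-def2-SVP (with p functions on hydrogen) in a conductor-like polarizable continuum model of acetonitrile lowers the barrier, counted from the complex of the two partners, by 1.1 kcal/mol. On the board we write a barrier in enthalpy above the complex of the two partners at ωB97M-V/def2-TZVP//B3LYP-D3(BJ)/ma-def2-SVP (with p functions on hydrogen) in a conductor-like polarizable continuum model of acetonitrile that comes to 23.8 kcal/mol.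

Free energy is the line that people usually ask us for. Going from electronic energy to free energy (harmonic, 1 atm) at B3LYP-D3(BJ)/ma-def2-SVP (with p functions on hydrogen) in a conductor-like polarizable continuum model of acetonitrile raises the barrier, counted from the complex of the two partners, by 2.0 kcal/mol. The entry for this treatment is a barrier in free energy (harmonic, 1 atm) above the complex of the two partners at ωB97M-V/def2-TZVP//B3LYP-D3(BJ)/ma-def2-SVP (with p functions on hydrogen) in a conductor-like polarizable continuum model of acetonitrile that comes to 26.9 kcal/mol.

The low modes can be handled differently. Going from electronic energy to free energy (low modes after Grimme, 1 atm) at B3LYP-D3(BJ)/ma-def2-SVP (with p functions on hydrogen) in a conductor-like polarizable continuum model of acetonitrile moves the barrier, counted from the complex of the two partners, by 0.5 kcal/mol, which counts as about the same. With that treatment we arrive at a barrier in free energy (low modes after Grimme, 1 atm) above the complex of the two partners at ωB97M-V/def2-TZVP//B3LYP-D3(BJ)/ma-def2-SVP (with p functions on hydrogen) in a conductor-like polarizable continuum model of acetonitrile that comes to 25.4 kcal/mol.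

One choice remains on our list. The standard state of a free energy for dissolved species is the agreed reference condition, a stated pressure or concentration, at which every species is taken to be present. Changing that reference in the harmonic treatment gives a barrier in free energy (harmonic, 1 M) above the complex of the two partners at ωB97M-V/def2-TZVP//B3LYP-D3(BJ)/ma-def2-SVP (with p functions on hydrogen) in a conductor-like polarizable continuum model of acetonitrile that comes to 26.9 kcal/mol. The same change after Grimme gives a barrier in free energy (low modes after Grimme, 1 M) above the complex of the two partners at ωB97M-V/def2-TZVP//B3LYP-D3(BJ)/ma-def2-SVP (with p functions on hydrogen) in a conductor-like polarizable continuum model of acetonitrile that comes to 25.4 kcal/mol.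

That leaves the right side of the board, where the step arrives at the cation and the bromide anion.

The path shows a reaction energy of -21.2 kcal/mol in electronic energy between the minima at the two ends of the path at B3LYP-D3(BJ)/ma-def2-SVP (with p functions on hydrogen) in a conductor-like polarizable continuum model of acetonitrile.

The step has a reaction energy of -18.1 kcal/mol in electronic energy between the minima at the two ends of the path at ωB97M-V/def2-TZVP//B3LYP-D3(BJ)/ma-def2-SVP (with p functions on hydrogen) in a conductor-like polarizable continuum model of acetonitrile.

The blind forecast of -4.0 kcal/mol for the reaction energy in electronic energy between the minima at the two ends of the path at ωB97M-V/def2-TZVP//B3LYP-D3(BJ)/ma-def2-SVP (with p functions on hydrogen) in a conductor-like polarizable continuum model of acetonitrile came out 14.1 kcal/mol too high.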